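`CC[C:2]1=[CH:1][S:8][C:3](C)(C)[CH:9]=[CH:7]1>>CC/[C:2]([CH:1]=[S:8])=[CH:7]/[CH:9]=[C:3](C)C`

`C[C:3]1(C)[CH:9]=[CH:7][C:2](C2OCCO2)=[CH:1][S:8]1>>C[C:3](C)=[CH:9]/[CH:7]=[C:2](/C1OCCO1)[CH:1]=[S:8]`

The two reactions shown share their class: either one, taken from left to right as drawn, is a six-electron ring opening of a 2H-thiopyran, in which the bond from sulfur to the saturated ring carbon breaks, to an open-chain thiocarbonyl compound with a cis middle double bond.

The single change from one structure to the other is the group on C2: the ethyl member carries an ethyl group there, and the 1,3-dioxolan-2-yl member carries a 1,3-dioxolan-2-yl group. That second group is a five-membered ring of three carbons and two oxygens, attached through the carbon that lies between the two oxygens. The left-hand side of each reaction is a single six-membered ring of five carbons and one sulfur, with two methyl groups on its saturated carbon. Going round by the labels, the ring runs S8, C1, C2, C7, C9, C3 and back to S8. The right-hand side is an open chain with a thiocarbonyl end at C1 and S8 and a dimethyl-bearing end at C3. S8-C3 breaks, and no bond forms between atoms that were unbonded. S8-C1, C3-C9 and C7-C2 each rise to a double bond. C9-C7 and C2-C1 each drop to a single bond. The changed group sits directly on C2, an atom whose bonds change, on both sides. On the left-hand side C2 stands two bonds from S8 and three from C3.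

The structures of reactants and products were optimised once, at B3LYP-D3(BJ)/def2-SVP, and their harmonic frequencies come from that level too; two reaction energies within 1.0 kcal/mol of each other are too close to call; otherwise the more negative one is named as the lower; what is compared throughout is the reaction energy at B3LYP-D3(BJ)/def2-SVP in the gas phase; for both members the reaction energy is taken between the reactant and the product, each at its lowest located minimum, right-hand side less left-hand side; each free energy is that of ideal gases at 1 atm and 298.15 K.

The reaction energies in electronic energy are 10.5 kcal/mol (the ethyl member) and 12.7 kcal/mol (the 1,3-dioxolan-2-yl member): the ethyl member is lower in reaction energy by 2.2 kcal/mol.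

In free energy the ethyl member shows a reaction energy of 7.7 kcal/mol, the 1,3-dioxolan-2-yl member one of 9.6 kcal/mol: a difference of 1.9 kcal/mol, and the ethyl member lies lower.

The difference, the 1,3-dioxolan-2-yl member's reaction energy less the ethyl member's, is what a formal exchange would cost or give: the 1,3-dioxolan-2-yl member's reaction forwards together with the ethyl member's backwards.

On going from electronic energy to free energy the reaction energy of the ethyl member shifts by -2.8 kcal/mol, the one of the 1,3-dioxolan-2-yl member by -3.1 kcal/mol; the difference between the two changes by 0.3 kcal/mol, from +2.2 kcal/mol to +1.9 kcal/mol.

In this class, where 222 pairs of 205 reactions are counted, a reaction energy shifts by 2.8 kcal/mol in the median, a difference by 0.3 kcal/mol (sizes only); eight in ten differences change by 0.6 kcal/mol at most; a lower member can be named in electronic energy in 181 pairs: in free energy the same member is lower in 171, the other in none, and the call is too close in 10; this pair is part of that count.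

If a further pair from the class is to be judged, the difference in electronic energy is kept as the estimate in free energy, with 0.6 kcal/mol either way covering eight cases out of ten; in 171 of the 181 ranked pairs the lower member stays the same; for a single reaction energy the median shift is 2.8 kcal/mol, two times the difference's 0.3 kcal/mol or more; the 0.6 kcal/mol reflects how the differences scatter, not how accurate the harmonic treatment is.

For this pair the rule is off by 0.3 kcal/mol, a miss within the 0.6 kcal/mol that covers eight pairs in ten; in electronic energy as in free energy, the lower reaction energy belongs to the ethyl member.

How often such an estimate holds was counted on some computed cases of the class; for further cases it may hold less often.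

B3LYP-D3(BJ)/def2-SVP puts the electronic reaction energies too low: on the same geometries ωB97M-V/def2-TZVP gives +17.5 kcal/mol for the ethyl member and +18.9 kcal/mol for the 1,3-dioxolan-2-yl member.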